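The forecaster's first thought was that this step should be expensive. The reactant `Nc1cnc(N)[nH]1` is a five-membered ring with two ring nitrogens and two amino groups. The product `[H]/N=C(\N)C1N=C1N` is a three-membered ring that carries an open side chain.

What has to happen can be read off the labelled drawing, `N[c:2]1[n:1][cH:3][c:9](N)[nH:7]1>>[H]/[N:7]=[C:9](\N)[CH:3]1[N:1]=[C:2]1N`. C2 sits between N1 and N7 and bears an amino group. The N7-C2 bond breaks and the C2-C3 bond forms, so C3, N1 and C2 close into the small ring. N7 stays attached to C9 outside that ring, and as drawn N7-C9 rises to a double bond while C9-C3 drops to a single bond. C9 keeps its amino group.

How costly would this be? The forecaster reasoned that cutting N7-C2 would destroy the delocalisation of the five-membered ring. It reasoned that the new conjugation at C9 and the amino group on C2 could give back only a small part of that. The forecaster thought that the amino group on C2 might steady positive character at the migrating carbon, and that the one on C9 might steady the developing imine. It reasoned that neither could rescue the migration, so a costly climb was expected.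

Where on the path should the saddle point lie? The forecaster reasoned that the step would cost energy overall, and it concluded that the transition state should then look like the product. It pictured C2 partly bound to both N7 and C3, with the new bond expected to be fairly short already and the old one expected to be clearly stretched.

Now to the optimised saddle point, which has a single imaginary frequency of 562i cm-1. The new bond is taken up here: the structure shows C2-C3 measuring 1.86 Å at the transition state, against C2-C3 measuring 1.44 Å at the product end of the path. On this distance, the blind forecast of 1.92 Å for C2-C3 at the transition state is 0.06 Å longer than the calculated value and counts as a hit.

The bond that opens starts from N7-C2 measuring 1.37 Å at the reactant end of the path. At the top of the path the geometry has N7-C2 measuring 2.18 Å at the transition state. The forecast of 2.00 Å for N7-C2 is 0.18 Å shorter than the calculated value.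

How far have the two bonds come? A word on terms: by bond order is meant the Wiberg bond order in the IAO basis, by charge the IAO charge, at B3LYP-D3(BJ)/def2-SVP. In these terms N7-C2 stands at 81% of its change in bond order at the transition state, whereas C2-C3 stands at 39% of its change in bond order. Among the bonds around them the saddle point has N7-C9 with a bond order of 1.48 and C9-C3 with a bond order of 1.26. N7 carries a charge of -0.27 e on N7 at the reactant end of the path and a charge of -0.58 e on N7 at the transition state. For the pair as a whole, the two forming and breaking bonds have made 60% of their change in bond order on average. As to the place of the saddle point on the path, the blind forecast that the transition state would be late holds: the saddle point is late.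

What remains is the height of the climb. The convention for energies: unless something else is named, an energy here is an electronic energy at ωB97M-V/def2-TZVP on geometries from B3LYP-D3(BJ)/def2-SVP in the gas phase, and a barrier is counted from the minimum at the reactant end of the path. Between its two ends the path has a reaction energy in electronic energy between the minima at the two ends of the path at ωB97M-V/def2-TZVP//B3LYP-D3(BJ)/def2-SVP in the gas phase that comes to 37.2 kcal/mol. The calculation finds a barrier in electronic energy above the minimum at the reactant end of the path at ωB97M-V/def2-TZVP//B3LYP-D3(BJ)/def2-SVP in the gas phase that comes to 79.6 kcal/mol. Concerning that height, the blind forecast of 58.0 kcal/mol for the barrier in electronic energy above the minimum at the reactant end of the path at ωB97M-V/def2-TZVP//B3LYP-D3(BJ)/def2-SVP in the gas phase lies 21.6 kcal/mol under the calculated value.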